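Two bonds are at stake in `FC(F)(F)[C:7](=[NH:3])[O:4][CH2:6]/[CH:9]=[CH:8]/c1cccnc1>>FC(F)(F)[C:7]([NH:3][C@H:8](c1cccnc1)[CH:9]=[CH2:6])=[O:4]`: N3-C8 forms and O4-C6 breaks. I read the chain. N3 is double-bonded to C7, and C7 also carries the trifluoromethyl group and O4. O4 holds C6, C6 is joined to C9, C9 is double-bonded to C8, and C8 carries the pyridine ring. So the new bond joins the two ends of the chain N3, C7, O4, C6, C9, C8. The bonds in between have to shift too. C7-O4 rises to a double bond and N3-C7 drops to a single bond. C6-C9 rises to a double bond and C9-C8 drops to a single bond. As drawn, from left to right, this step is a [3,3]-sigmatropic rearrangement of an allylic imidate to an amide (the Overman type).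

I take the saddle point as the calculation has it: the reacting atoms form a ring of six atoms, in a chair. The saddle point and the minima on both sides were optimised at B3LYP-D3(BJ)/def2-SVP in the gas phase. Every other level I use is a single point on those geometries. Three questions stand open. How high is the barrier at each level? What is the reaction energy at each level? How far is each barrier from the one at the geometry's own level?

The setting, unless another is named: electronic energy, B3LYP-D3(BJ)/def2-SVP, the gas phase, with a barrier measured from the reactant at its lowest located minimum. I start at the geometry's own level, where the calculation finds a barrier that comes to 31.3 kcal/mol in electronic energy above the reactant at its lowest located minimum at B3LYP-D3(BJ)/def2-SVP in the gas phase. For the product side I write down a -14.2 kcal/mol reaction energy in electronic energy between the reactant and the product, each at its lowest located minimum at B3LYP-D3(BJ)/def2-SVP in the gas phase. That pair is my reference, and I count every shift against it.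

Now I change the functional and keep the basis set. The step now shows a barrier that comes to 35.6 kcal/mol in electronic energy above the reactant at its lowest located minimum at PBE0-D3(BJ)/def2-SVP//B3LYP-D3(BJ)/def2-SVP in the gas phase. The product side comes with a -15.4 kcal/mol reaction energy in electronic energy between the reactant and the product, each at its lowest located minimum at PBE0-D3(BJ)/def2-SVP//B3LYP-D3(BJ)/def2-SVP in the gas phase. How far is this from my reference? In electronic energy in the gas phase, the change from B3LYP-D3(BJ)/def2-SVP to PBE0-D3(BJ)/def2-SVP//B3LYP-D3(BJ)/def2-SVP raises the barrier, counted from the reactant at its lowest located minimum, by 4.3 kcal/mol.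

Another functional on the same basis set is next. Computed, the step has a barrier that comes to 38.3 kcal/mol in electronic energy above the reactant at its lowest located minimum at ωB97X-D/def2-SVP//B3LYP-D3(BJ)/def2-SVP in the gas phase. Its product side carries a -16.4 kcal/mol reaction energy in electronic energy between the reactant and the product, each at its lowest located minimum at ωB97X-D/def2-SVP//B3LYP-D3(BJ)/def2-SVP in the gas phase. I note the shift. In electronic energy in the gas phase, the change from B3LYP-D3(BJ)/def2-SVP to ωB97X-D/def2-SVP//B3LYP-D3(BJ)/def2-SVP raises the barrier, counted from the reactant at its lowest located minimum, by 7.0 kcal/mol.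

One functional remains, and I take it with two basis sets, M06-2X/6-31G(d) and then M06-2X/def2-TZVP. The step's saddle point stands at a barrier that comes to 39.4 kcal/mol in electronic energy above the reactant at its lowest located minimum at M06-2X/6-31G(d)//B3LYP-D3(BJ)/def2-SVP in the gas phase. For the product I record a -11.3 kcal/mol reaction energy in electronic energy between the reactant and the product, each at its lowest located minimum at M06-2X/6-31G(d)//B3LYP-D3(BJ)/def2-SVP in the gas phase. In electronic energy in the gas phase, the change from B3LYP-D3(BJ)/def2-SVP to M06-2X/6-31G(d)//B3LYP-D3(BJ)/def2-SVP raises the barrier, counted from the reactant at its lowest located minimum, by 8.1 kcal/mol.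

Now the second basis set. In the calculation the step has a barrier that comes to 38.8 kcal/mol in electronic energy above the reactant at its lowest located minimum at M06-2X/def2-TZVP//B3LYP-D3(BJ)/def2-SVP in the gas phase. The product side shows a -11.2 kcal/mol reaction energy in electronic energy between the reactant and the product, each at its lowest located minimum at M06-2X/def2-TZVP//B3LYP-D3(BJ)/def2-SVP in the gas phase. One shift is left to write down. In electronic energy in the gas phase, the change from B3LYP-D3(BJ)/def2-SVP to M06-2X/def2-TZVP//B3LYP-D3(BJ)/def2-SVP raises the barrier, counted from the reactant at its lowest located minimum, by 7.5 kcal/mol.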